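In `Cl[C:2]#[N+:7][N-:4]c1ccccc1.Cl[C:5]#[CH:6]>>Cl[c:2]1[n:7][n:4](-c2ccccc2)[c:5](Cl)[cH:6]1`, a chlorine sits on C2, a phenyl group sits on N4, and N7 stands between them with no substituent of its own. On the other partner, C5 carries the second chlorine and C6 carries a hydrogen. The formal charges as drawn are a plus on N7 and a minus on N4. C2-C6 and N4-C5 are the two bonds that form, and they close a five-membered ring of C2, N7, N4, C5 and C6.

As drawn, from left to right, this step is a 1,3-dipolar cycloaddition of a nitrile imine to an alkyne.

From these structures alone, the forecaster reasoned that the nitrile imine was already a reactive species of high energy, and that this should keep the barrier down. It thought the chlorine on C2 would make that partner more electrophilic. It thought the chlorine on C5 would leave the alkyne somewhat electron poor as well. The forecaster judged the orbital match to be only moderate. For the step as a whole, the forecaster reasoned that pi bonds would be traded for new single bonds. It expected the product ring to act as a thermodynamic sink.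

The first question is how high the barrier stands, and one saddle point can carry several numbers. Here the level is ωB97M-V/def2-TZVP//B3LYP-D3(BJ)/def2-SVP in the gas phase, energies are told in electronic energy and a barrier is measured from the separated molecules, save where something else is named. The calculation finds a barrier of 5.8 kcal/mol above the separated molecules, in electronic energy at ωB97M-V/def2-TZVP//B3LYP-D3(BJ)/def2-SVP in the gas phase. The blind forecast of 13.0 kcal/mol for the barrier in electronic energy above the separated molecules at ωB97M-V/def2-TZVP//B3LYP-D3(BJ)/def2-SVP in the gas phase turned out 7.2 kcal/mol too high.

Zero-point energy enters next, and the step then has a barrier of 6.1 kcal/mol above the separated molecules, in electronic energy with zero-point energy at ωB97M-V/def2-TZVP//B3LYP-D3(BJ)/def2-SVP in the gas phase. The enthalpy of activation is the heat content of the saddle point minus that of the separated molecules, with vibrational and thermal energy included. That kind of energy gives the step a barrier of 5.8 kcal/mol above the separated molecules, in enthalpy at ωB97M-V/def2-TZVP//B3LYP-D3(BJ)/def2-SVP in the gas phase. Free energy comes next, and the harmonic treatment yields a barrier of 16.7 kcal/mol above the separated molecules, in free energy (harmonic, 1 atm) at ωB97M-V/def2-TZVP//B3LYP-D3(BJ)/def2-SVP in the gas phase. The barrier, counted from the separated molecules, rises by 10.9 kcal/mol when free energy (harmonic, 1 atm) takes the place of electronic energy at B3LYP-D3(BJ)/def2-SVP in the gas phase. The treatment of low modes is a further choice, and it leaves the step with a barrier of 17.4 kcal/mol above the separated molecules, in free energy (low modes after Grimme, 1 atm) at ωB97M-V/def2-TZVP//B3LYP-D3(BJ)/def2-SVP in the gas phase. The standard state is the remaining choice: the harmonic treatment then gives a barrier of 14.8 kcal/mol above the separated molecules, in free energy (harmonic, 1 M) at ωB97M-V/def2-TZVP//B3LYP-D3(BJ)/def2-SVP in the gas phase, and the low-mode treatment gives a barrier of 15.5 kcal/mol above the separated molecules, in free energy (low modes after Grimme, 1 M) at ωB97M-V/def2-TZVP//B3LYP-D3(BJ)/def2-SVP in the gas phase.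

The path ends in the product ring. It closes with a -115.7 kcal/mol reaction energy between the minima at the two ends of the path, in electronic energy at ωB97M-V/def2-TZVP//B3LYP-D3(BJ)/def2-SVP in the gas phase. The geometry method gives a -110.5 kcal/mol reaction energy between the minima at the two ends of the path, in electronic energy at B3LYP-D3(BJ)/def2-SVP in the gas phase. The calculation also has a -119.9 kcal/mol reaction energy between the separate, relaxed molecules of the two sides, in electronic energy at ωB97M-V/def2-TZVP//B3LYP-D3(BJ)/def2-SVP in the gas phase. The blind forecast of -72.0 kcal/mol for the reaction energy in electronic energy between the separate, relaxed molecules of the two sides at ωB97M-V/def2-TZVP//B3LYP-D3(BJ)/def2-SVP in the gas phase turned out 47.9 kcal/mol too high.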